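In `CO[C:5]([O:9][CH2:3][C:1](c1ccc(C#N)cc1)=[CH2:7])=[S:8]>>CO[C:5](=[O:9])[S:8][CH2:7][C:1](c1ccc(C#N)cc1)=[CH2:3]`, the bond to be made is S8-C7 and the bond to be broken is O9-C3. As drawn, from left to right, this step is a concerted [3,3] rearrangement of an O-allylic thiono compound to the S-allylic thiolo compound. The reactant is `[CH2:7]=[C:1]([CH2:3][O:9][C:5](=[S:8])OC)c1ccc(C#N)cc1`. Its carbon C5 carries a methoxy group, is doubly bonded to the sulfur atom S8 and is singly bonded to the oxygen atom O9. O9 is joined to the methylene carbon C3, and C3 is joined to C1. C1 is an alkene carbon: it bears a benzene ring and is doubly bonded to the terminal methylene carbon C7. The benzene ring carries a cyano group para to the ring carbon joined to C1. The reacting atoms make up an open chain, S8, C5, O9, C3, C1, C7, and the new bond joins its two ends. In the product, `[CH2:3]=[C:1]([CH2:7][S:8][C:5](=[O:9])OC)c1ccc(C#N)cc1`, S8 bears the methylene carbon C7. C5-O9 rises to a double bond and S8-C5 drops to a single bond, making C5 a carbonyl carbon that carries the methoxy group and S8. C3-C1 rises to a double bond and C1-C7 drops to a single bond, making C3 the terminal methylene carbon of the new alkene. At the saddle point of the calculation, the reacting atoms form a ring of six atoms, in the chair shape. Barriers from the reactant at its lowest located minimum, in electronic energy, in the gas phase, on geometries optimised at B3LYP-D3(BJ)/def2-SVP. From B3LYP-D3(BJ)/def2-SVP to B3LYP-D3(BJ)/def2-TZVP this step's barrier goes from 26.4 kcal/mol to 24.8 kcal/mol: by -1.6 kcal/mol. For that change the class's median is -1.4 kcal/mol over 201 steps computed alike; eight of ten lie between -2.1 kcal/mol and -0.8 kcal/mol; this step lies inside that span. What carries over to a next step computed alike is the barrier at B3LYP-D3(BJ)/def2-SVP plus the class's median, with an allowance of 0.7 kcal/mol, as an estimate of the barrier at B3LYP-D3(BJ)/def2-TZVP: the sum lay that near in eight of ten or more of the steps counted. 1.6 kcal/mol is this step's miss with nothing added, 0.2 kcal/mol its miss with the median added (26.4 kcal/mol gives 25.0 kcal/mol, against 24.8 kcal/mol at B3LYP-D3(BJ)/def2-TZVP); the second is within the allowance. None of the 201 steps counted is this step.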